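Let us begin at the reactant end of the path, where every bond stands as drawn, and put the step on the board: `O=[C:1]([N:8]=[N+:2]=[N-:4])[C:7]1(c2ccccn2)CC1>>[N:4]#[N:2].O=[C:1]=[N:8][C:7]1(c2ccccn2)CC1`. As drawn, from left to right, this step is a Curtius rearrangement.

What do you have on the left? One molecule, an acyl azide. Take C1 as your anchor. It is the carbonyl carbon, double-bonded to an oxygen that carries no label, and its two further neighbours are N8 and C7. N8 opens the azide chain, which runs N8, N2, N4. You see it drawn with two double bonds in a row, a formal positive charge on N2 and a formal negative charge on N4.

What sits on C7? This carbon is a member of a cyclopropane ring, a three-membered ring completed by two methylene carbons. C7 also bears a pyridine ring, joined through the ring carbon next to the pyridine nitrogen. Count the neighbours of C7 and you reach four, all of them carbon: C1, the two methylene carbons and that pyridine carbon. C7 carries no hydrogen, and neither does C1.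

What do you find on the right? Two molecules. One is dinitrogen, made of N2 and N4. The other is an isocyanate, in which C1 stands between the oxygen and N8, and N8 is joined to C7. The cyclopropane ring and the pyridine ring are both still on C7, as drawn.

Now go through the changes atom by atom. Which bonds are lost? C7-C1 breaks, and N8-N2 breaks. Which bond is new? C7-N8 forms. So C7 exchanges C1 for N8 as a neighbour, and N8 exchanges N2 for C7. What of the bonds that stay? C1-N8 rises to a double bond, and N2-N4 rises to a triple bond. The carbonyl oxygen remains on C1 throughout, and C7 carries its ring and its pyridine group over to N8.

A bond's progress is the share made of its change in Wiberg bond order from end to end of the path; the energies, electronic, in the gas phase, at B3LYP-D3(BJ)/def2-SVP, count from the minimum at the reactant end of the path. This step's barrier is 38.5 kcal/mol and its reaction energy -44.9 kcal/mol. At the saddle point C7-N8 measures 2.14 Å (bond order 0.17), C7-C1 measures 1.57 Å (bond order 0.80) and N8-N2 measures 1.79 Å (bond order 0.49). 35%: so far, on the mean, the three forming and breaking bonds have come at the saddle point; over 165 steps of the class, computed alike, the median is 35%, and the middle eight tenths run from 33% to 36%: this step lies at that median. Of these steps the half with a reaction energy of -47.7 kcal/mol or under has its saddle points at a median of 35%, the other half at 35%: within a point of each other: in this class the two halves do not part; this step is of the less downhill half. From class to class: of the 87 classes computed alike, the third whose median reaction energies are the most downhill (-107.9 kcal/mol to -31.5 kcal/mol) has its classes' saddle points at a median of 27%, the middle third 39%, the third at the uphill end (-9.5 kcal/mol to +39.7 kcal/mol) 51%; this step's class, at -47.7 kcal/mol, is of the first third; for related steps textbooks know this direction, the more downhill the earlier the saddle point, as the Hammond postulate. In this step's class the bonds have come within 2 points of the class's median in eight of ten or more of the steps: so much to allow for on a next step of the class. With the geometries unchanged, a better level, ωB97M-V/def2-TZVP, gives this step a barrier of 29.7 kcal/mol and a reaction energy of -53.0 kcal/mol. At ωB97M-V/def2-TZVP the median reaction energy for this step's class would be about -56 kcal/mol in place of -47.7 kcal/mol.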